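A: Two bonds change in `Nc1ncc[cH:4][n:7]1>>Nc1ncc[c-:4][nH+:7]1`. N7-H4 forms and C4-H4 breaks. The hydrogen leaves a ring carbon and lands on the ring nitrogen right beside it.

B: C4 and N7 are directly bonded, so the three reacting atoms close a ring of three at the saddle point. And the product as drawn, `Nc1ncc[c-:4][nH+:7]1`, carries a formal negative charge on C4 and a formal positive one on N7. The amino group sits on the carbon on the other side of N7 and keeps its place. Where does H4 stand while it is between the two atoms?

A: The geometry was optimised at B3LYP-D3(BJ)/def2-SVP in the gas phase. It starts from a C4-H4 distance of 1.10 Å at the reactant end of the path. The saddle point shows N7-H4 at 1.18 Å and C4-H4 at 1.37 Å at the transition state.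

B: Distances alone tell me little about how much bonding is left. What do the bond orders say?

A: On that count, the Wiberg bond order (IAO basis) of C4-H4 at the transition state, 0.38, is smaller than that of N7-H4, 0.47. As fractions of the whole change, N7-H4 has come 52% of the way from its reactant to its product Wiberg bond order at the transition state, and C4-H4 has come 60% of the way from its reactant to its product Wiberg bond order.

B: Is the motion across the top purely this hydrogen?

A: The calculation finds a single imaginary frequency of 1953i cm-1. Within that mode, C4-H4 makes up 55% of the motion in the imaginary mode, and N7-H4 makes up 45% of the motion in the imaginary mode.

B: The drawn product puts a lone pair on C4. Does the charge already show up there at the saddle point?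

A: For the carbon this level gives an IAO charge of 0.03 e on C4 at the reactant end of the path and then an IAO charge of -0.19 e on C4 at the transition state. The hydrogen itself goes from an IAO charge of 0.14 e on H4 at the reactant end of the path to an IAO charge of 0.34 e on H4 at the transition state.

B: Then where along the way from reactant to product does the saddle point lie?

A: By the bond orders, this is a central transition state.

B: Now the cost. What does the climb come to, and where does the step end?

A: This level gives a barrier of 88.4 kcal/mol in electronic energy above the minimum at the reactant end of the path, and for the step as a whole a reaction energy of 46.3 kcal/mol in electronic energy.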